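Which bonds between the labelled atoms have to be made and broken in `COC(=O)[C:5]1=[C:3](c2cccc(Cl)c2)[N:4](C)[C:2](=[O:10])[C:1]1=[O:7]>>COC(=O)[C:5](/[C:3](c1cccc(Cl)c1)=[N:4]/C)=[C:1]=[O:7].[C-:2]#[O+:10]`?

The step drawn here, read from left to right, is a loss of carbon monoxide from a pyrrole-2,3-dione to an imidoylketene.

Two bonds break, N4-C2 and C2-C1, and both belong to C2. No bond forms between atoms that were apart in the reactant. Every other change is one of bond order between atoms already joined: N4-C3 rises to a double bond, C1-C5 rises to a double bond, and C5-C3 drops to a single bond. C2-O10, a double bond as drawn in the reactant, is a triple bond as drawn in the departing molecule. C1-O7 is drawn as a double bond on both sides.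

What is the reactant? It is a five-membered ring of one nitrogen and four carbons: N4, C2, C1, C5 and C3, in that order around the ring. C2 and C1 are neighbouring ring carbonyl carbons, C2 bearing O10 and C1 bearing O7. The ring double bond joins C5 and C3.

What sits at the reacting atoms beyond the ring? N4 bears a methyl group. C3 bears a phenyl ring with chlorine at a meta position. C5 bears a methyl ester group. C2 and C1 bear nothing beyond their oxygens and their ring neighbours.

What is new in the products? The ring is gone, and two molecules stand in its place. One is carbon monoxide, made of C2 and O10 alone. The other is an open chain that holds a carbon-nitrogen double bond between C3 and N4 and a ketene unit, C5, C1 and O7 in a row. N4 now has two neighbours, C3 and its methyl group; C1 has two, C5 and O7.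

The geometries come from B3LYP-D3(BJ)/def2-SVP; the barriers, electronic energies in the gas phase, count from the reactant at its lowest located minimum.

-3.0 kcal/mol: by so much this step's barrier moves from B3LYP-D3(BJ)/def2-SVP, 45.4 kcal/mol, to ωB97M-V/def2-TZVP, 42.4 kcal/mol.

For that change the class's median is -2.6 kcal/mol over 84 steps computed alike; eight of ten lie between -3.9 kcal/mol and -1.6 kcal/mol; this step lies inside that span.

In eight of ten or more of these steps the class's median, added to the barrier at B3LYP-D3(BJ)/def2-SVP, gave the barrier at ωB97M-V/def2-TZVP to within 1.3 kcal/mol: on a next step of the class computed alike allow for that much.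

This step's own sum, 42.8 kcal/mol, misses its barrier at ωB97M-V/def2-TZVP by 0.4 kcal/mol: within the allowance.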